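`C/[CH:5]=[S+:4]/[O-:2].CC(=O)O[C:1]1=[CH:8]CCCC1`

Start with the bonds, all of you: C5-C1 and O2-C8 have to be made, and here is the step as drawn: `C/[CH:5]=[S+:4]/[O-:2].CC(=O)O[C:1]1=[CH:8]CCCC1>>CC(=O)O[C@@:1]12CCCC[C@@H:8]1[O:2][S:4][C@@H:5]2C`. Read the left-hand side with me, atom by atom. The partner with the sulfur has three atoms in a row that matter to us: C5, S4 and O2. S4 stands in the middle and carries the formal plus charge, O2 carries the formal minus charge, and C5 bears a methyl group and one hydrogen. The other partner is a ring of six carbons with one double bond in it. You find that double bond between C1 and C8. C1 carries the oxygen of the ester group, and C8 carries one hydrogen. Now go to the right-hand side of the arrow. C1 is bonded to C5 and C8 is bonded to O2, so you can walk round a new ring through C1, C8, O2, S4 and C5 and come back to where you began. Compare the two drawings and you see what else must happen: C5-S4 drops to a single bond, and C1-C8 drops to a single bond. C1 keeps its ester group in the drawing on the right, and C5 keeps its methyl group.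

The step drawn here, read from left to right, is a 1,3-dipolar cycloaddition of a sulfine (a thiocarbonyl oxide) to an alkene. The ring that holds the reacting double bond sits under the dipole's middle atom, and the group on that ring's reacting carbon points away from that atom.

Two conventions for the rest of the walk. Here, barriers are counted from the complex of the two partners; unless something else is named they are given in electronic energy, in the gas phase, at B3LYP-D3(BJ)/def2-SVP. Also, the charges are IAO charges and the bond orders are of Wiberg's kind, in the IAO basis.

Put your eye on the pairs C5, C1 and O2, C8: at 1% of the stretch of the path in which the bonds change the electronic energy at B3LYP-D3(BJ)/def2-SVP in the gas phase is 13.0 kcal/mol above the complex of the two partners, with C5-C1 at 2.72 Å (bond order 0.05), O2-C8 at 2.63 Å (0.05). Where does the transition state lie? The transition state comes at 47% of the stretch of the path in which the bonds change. How far have the bond changes come there? Judged by how far the bond changes have come at the transition state, 34% on average (under 40% early, over 60% late), the transition state is early; the per cent of the stretch says where it lies on the way, which is another measure. And how high is it? The calculation gives a 21.1 kcal/mol barrier in electronic energy above the complex of the two partners at B3LYP-D3(BJ)/def2-SVP in the gas phase, and beside it stands a 28.8 kcal/mol barrier in electronic energy above the complex of the two partners at ωB97M-V/def2-TZVP//B3LYP-D3(BJ)/def2-SVP in the gas phase. The path runs in one stage.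

Look now at C5-C1 and O2-C8 once more: at 51% of the stretch of the path in which the bonds change the electronic energy at B3LYP-D3(BJ)/def2-SVP in the gas phase is 21.0 kcal/mol above the complex of the two partners, with C5-C1 at 2.18 Å (bond order 0.41), O2-C8 at 2.17 Å (0.34). The point at 51% of that stretch is not the path's end: its energy stands 50.8 kcal/mol above the minimum at the product end of the path. For the whole step, the calculation finds a reaction energy of -29.8 kcal/mol in electronic energy between the minima at the two ends of the path at B3LYP-D3(BJ)/def2-SVP in the gas phase. A basis as small as def2-SVP describes oxidised sulfur poorly. B3LYP-D3(BJ)/def2-SVP puts this step's reaction energy too low: on the same geometries ωB97M-V/def2-TZVP gives -24.9 kcal/mol.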